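What exactly changes, atom by atom, in the step `C/[N+:4]([CH2-:6])=[CH:7]/c1ccc(F)cc1.FC(F)(F)[C:1]#[CH:2]>>C[N:4]1[CH2:6][CH:2]=[C:1](C(F)(F)F)[C@H:7]1c1ccc(F)cc1`?

Two new bonds have to be made, C7-C1 and C6-C2, and two drawn bonds have to give up a share of their multiplicity: C7-N4 drops to a single bond, and C1-C2, triple on the left, stands double on the right. As drawn, from left to right, this step is a 1,3-dipolar cycloaddition of an azomethine ylide to an alkyne.

Take the left side one molecule at a time. In the ylide, N4 carries a formal positive charge and three substituents: a methyl group, the methylene end C6, which carries the formal negative charge, and C7, joined to N4 by the drawn double bond. C7 holds one hydrogen and a phenyl ring with a fluorine para to the point of attachment. The second molecule is a terminal alkyne: C2 holds a hydrogen, and C1 holds the trifluoromethyl group.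

Now the right side. The product is one neutral molecule containing every atom of both starting molecules, and its five-membered ring runs N4, C6, C2, C1, C7 and back to N4. Both formal charges are gone. The aryl-bearing C7 is bonded to C1, the carbon with the trifluoromethyl group, which places these two substituents on neighbouring ring atoms. The methylene end C6 is bonded to C2, which keeps its hydrogen. N4 still bears its methyl group, and C7 is now a stereocentre, drawn with one defined configuration.

A reaction energy is the difference between the separate, relaxed molecules of the two sides; electronic energies in the gas phase are used throughout; the geometries come from B3LYP-D3(BJ)/def2-SVP and stay the same at both levels. This step's reaction energy is -82.5 kcal/mol at B3LYP/def2-SVP and -90.6 kcal/mol at B3LYP-D3(BJ)/def2-SVP; that is a shift of -8.1 kcal/mol. Within the class, over 482 counted steps, shifts run from -9.2 kcal/mol to -6.0 kcal/mol in eight cases of ten, with a median of -7.4 kcal/mol; among those counted, this step lies inside that span. Given a further step of the class, its reaction energy at B3LYP/def2-SVP less 7.4 kcal/mol stands for the one at B3LYP-D3(BJ)/def2-SVP, usually to within 1.8 kcal/mol, that span's farthest reach from its median; what the margin covers is the shift's spread among the counted steps, not the error of either level. Applied to this step, the rule turns -82.5 kcal/mol into -89.9 kcal/mol (less 7.4 kcal/mol); at B3LYP-D3(BJ)/def2-SVP the calculation gives -90.6 kcal/mol, a gap of 0.7 kcal/mol, inside the margin.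

How often such an estimate holds was counted on some computed cases of the class; for further cases it may hold less often.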